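Exam question: what changes in the step `CN[CH2:4][C:6]#[N:5]>>CN[CH2:4][N+:5]#[C-:6]`, and by how much is its barrier corrected? C4 is a methylene carbon with two hydrogens; one of its other two bonds joins it to an amine nitrogen, which also carries a methyl group and a hydrogen, and the other joins it to C6, the carbon of the cyano group, whose nitrogen is N5. The bonds that change in this step: a carbon-nitrogen bond forms and a carbon-carbon bond breaks; the members of its class, steps that start from one molecule, drawn from two public data sets and recomputed here, share this pattern. The class takes in which changing bonds share an atom and leaves out all else in a structure; in size the members go up to 10 non-hydrogen atoms. The reactant is one open-chain molecule of five non-hydrogen atoms, with no ring and no formal charge. C6 is bonded to C4 and, by a triple bond, to N5, and N5 is the terminal atom of the chain. The new bond, C4-N5, joins the methylene carbon to that terminal nitrogen. C4-C6 breaks, and this parts the methylene carbon from the cyano carbon. Both changes fall on C4, the atom shared by the two bonds. The product `[C-:6]#[N+:5][CH2:4]NC` is an isocyanide: C4 now bears N5 in place of C6, N5 carries a formal positive charge and is bonded to both C4 and C6, and C6 is the terminal atom, with a formal negative charge. The two barriers are taken from the minimum at the reactant end of the path; one level serves throughout, B3LYP-D3(BJ)/def2-SVP in the gas phase, for geometries and harmonic frequencies too; in this class one molecule passes through the saddle point. The zero-point energy is the vibrational energy left at absolute zero; the saddle point's share less the starting point's is added to the electronic barrier. This step's barrier goes from 47.6 kcal/mol in electronic energy to 45.8 kcal/mol with zero-point energy: by -1.8 kcal/mol. Over 250 counted steps of the class: a median correction of -2.1 kcal/mol, -3.1 kcal/mol to -1.7 kcal/mol for four in five; this step's correction lies inside that range. The rule to carry over: electronic barrier less 2.1 kcal/mol gives the barrier with zero-point energy, within 1.0 kcal/mol for at least four in five counted steps. Tried on this step: 47.6 kcal/mol with 2.1 kcal/mol taken off comes to 45.5 kcal/mol; the calculation gives 45.8 kcal/mol: 0.3 kcal/mol off, inside the margin.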